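`[Rh+2:1]<-1<-2<-3<-4(<-[n:2]5c(nc6c(cccc6)c5-c5[cH:5]cccc5)C)([O:3]C(C(C)(C)C)=[O:4])<-[cH]5[cH]4[cH]1[cH-]2[cH]53`

A: The organic partner is a quinazoline that sits on the metal through N2, with a methyl on one carbon beside N2 and a phenyl ring on the other; C5 is an ortho carbon of that phenyl ring and carries H5.

`[Rh+2:1]<-1<-2<-3<-4(<-[n:2]5c(nc6c(cccc6)c5-c5[cH:5]cccc5)C)([O:3]C(C(C)(C)C)=[O:4])<-[cH]5[cH]4[cH]1[cH-]2[cH]53>>[Rh+2:1]<-1<-2<-3<-4<-5(<-[O:3]=C(C(C)(C)C)[OH:4])([c:5]6ccccc6-c6c7ccccc7nc([n:2]56)C)<-[cH-]5[cH]4[cH]3[cH]1[cH]52`

B: The step is a carbon-hydrogen cleavage at rhodium in which a bound carboxylate takes the hydrogen. By the drawing, Rh1-C5 and H5-O4 form, and C5-H5 breaks.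

A: In the starting complex Rh1 carries cyclopentadienyl and pivalate. The drawing omits it, but at the start C5 is in contact with Rh1. The system is a singly charged cation, taken without a counterion.

B: In the drawing, O3 is the pivalate atom on the metal, and O4 is the carbonyl oxygen at the free end of the group. After the step, Rh1, N2, C5 and the two carbons joining N2 to C5 make up a five-membered ring, and pivalic acid sits on Rh1 through O3, with the former H5 on O4.

A: OrbMol v2 (a neural network potential) provided the coordinates and energies. The forecast came before any of that work.

B: The forecaster had the structures, the kind of step and a remark on the starting form, and no number. It reasoned that the contact between C5 and Rh1 had already paid much of the cost of opening the carboxylate chelate and turning the aryl towards the metal, with O4 presumably near H5, and it looked for a modest barrier. It took pivalate for a fairly strong internal base and the cationic rhodium for an electrophile, and it pictured one concerted proton transfer through a cyclic arrangement. It judged that the unsubstituted ring donated less than a permethylated one and kept the metal electrophilic, while the methyl beside N2 and the peri hydrogen of the quinazoline added some cost. For the end of the step it set a strong Rh1-C5 bond and a probable hydrogen bond to the acid against a neutral acid being a weaker ligand than the carboxylate and against planarisation strain in the metallacycle, and it called the step roughly thermoneutral, slightly uphill. At the saddle point it pictured Rh1-C5 almost formed and the hydrogen about midway between C5 and O4.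

A: Now the calculation. OrbMol v2 aims to copy ωB97M-V/def2-TZVPD, and a small network taught at this level on like steps corrected the electronic energies.

B: Zero-point energy is left out of the electronic energies, while a hydrogen moves in this step.

A: The scale is gas-phase electronic energy, from the starting form.

B: The path passes through a saddle point 5.5 kcal/mol above the start.

A: The path was traced from a single initial conformer.

B: The barrier counts from the form with a free carboxylate arm, not from the chelate. For the barrier the forecast stood at 10.0 kcal/mol, 4.5 kcal/mol too high.

A: And the end of the step?

B: The second minimum sits 11.3 kcal/mol below the first. The profile gives 16.8 kcal/mol for the reverse step. For end minus start the guess was 2.0 kcal/mol, 13.3 kcal/mol too high.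

A: And the bond from the metal to carbon?

B: At the transition state Rh1-C5 comes to 2.20 Å; it is 2.51 Å before the step and 2.03 Å after the step. On Rh1-C5 in the transition structure the forecaster gave 2.18 Å, which is 0.02 Å too short.

A: And the hydrogen in transit?

B: C5-H5 is 1.09 Å before the step and 1.29 Å at the transition state. The guess for C5-H5 at the saddle point, 1.32 Å, came out 0.03 Å too long. At the saddle point H5-O4 is 1.36 Å, after the step 0.98 Å. At the saddle point the angle C5-H5-O4 comes to 166°.

A: And the other atoms on the metal?

B: Rh1-N2 reads 2.10 Å at the saddle, against 2.09 Å before the step and 2.09 Å after the step. Rh1-O3 moves from 2.02 Å before the step to 2.06 Å at the saddle and to 2.14 Å after the step. At the transition state the angle N2-Rh1-C5 is 78°, after the step 79°. At the transition state the angle O3-Rh1-C5 comes to 100°.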